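`N[c:6]1[nH][cH:3][c:4](O)[cH:1]1`

Which bonds have to be made and broken between C6, C3, C4 and C1 in `N[c:6]1[nH][cH:3][c:4](O)[cH:1]1>>N[C@:6]12N[C@H:3]1[C:4](O)=[CH:1]2`? The steps classed with this one are steps that start from one molecule, taken from two public data sets and computed anew; they share one pattern of bonds with it: a carbon-carbon bond forms, an aromatic carbon-carbon bond becomes a double bond, two aromatic carbon-carbon bonds become single bonds and two aromatic carbon-nitrogen bonds become single bonds. The sorting looks at the changing bonds and at which of them share an atom, at nothing beyond in the molecule; the members hold up to 9 non-hydrogen atoms.

What is the starting molecule? It is a pyrrole, a five-membered ring with one nitrogen that carries a hydrogen. The ring atoms, counted from that nitrogen, are C3, C4, C1 and C6. C6 bears an amino group, C4 bears a hydroxy group, and C3 and C1 each carry one hydrogen.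

Which bond is made? C6-C3 forms between the two carbons bonded to the ring nitrogen. It is the one new bond of the step. No bond breaks.

What becomes of the other carbon-carbon bonds? C4-C3 drops to a single bond. C6-C1 drops to a single bond. C4-C1 rises to a double bond.

What is new in the product? It is a bicycle, and C6-C3 is the bond shared by its two rings: a three-membered ring closed through the nitrogen, and a four-membered ring of C6, C3, C4 and C1. C6, bearing the amino group, and C3, bearing a hydrogen, are the two fusion atoms, each now with four single bonds. The double bond joins C4, bearing the hydroxy group, to C1, bearing a hydrogen.

Measured from the minimum at the reactant end of the path, the two barriers share one level, B3LYP-D3(BJ)/def2-SVP in the gas phase, which also gave geometries and harmonic frequencies; in this class one molecule passes through the saddle point. The energy that vibrations keep at absolute zero, the zero-point energy, differs between starting point and saddle point: that difference is added to the electronic barrier. The electronic barrier of this step, 85.5 kcal/mol, becomes 83.4 kcal/mol with zero-point energy: the correction amounts to -2.1 kcal/mol. In the 58 steps counted for this class the median correction is -2.4 kcal/mol, four in five from -2.9 kcal/mol to -1.6 kcal/mol; this step's correction lies inside that range. On a further step of the class take 2.4 kcal/mol off the electronic barrier and keep a margin of 0.8 kcal/mol: that held in at least four of five counted steps. 85.5 kcal/mol less 2.4 kcal/mol leaves 83.1 kcal/mol; computed: 83.4 kcal/mol; the gap, 0.3 kcal/mol, lies inside the margin.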